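`[n:5]1ccc[c:9]([Cl:11])[c:10]1-[c:2]1[c:3]([C:7](F)(F)[F:6])ccc[c:1]1[NH:8]C(=O)c1cccc(c1)-c1c(cccn1)C(F)(F)F`

Start with the neighbours of C2-C10 in `[n:5]1ccc[c:9]([Cl:11])[c:10]1-[c:2]1[c:3]([C:7](F)(F)[F:6])ccc[c:1]1[NH:8]C(=O)c1cccc(c1)-c1c(cccn1)C(F)(F)F`. Around C2-C10, C9 bears a chlorine, N5 is bare, C1 bears a nitrogen substituent and C3 bears a trifluoromethyl group. What happens here is a biaryl-type turn through the plane. The benzene ring holds C1, C2 and C3 in a row, and the pyridine ring holds N5, C10 and C9 in a row; N8 carries H8 and an acyl group, and C7 carries F6 among its fluorines. A neural network potential named OrbMol v2 provided the energies and coordinates. How high does the saddle point stand, and what does the twist do on the way?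

The forecaster, seeing only the drawing, reasoned that the rings could not lie flat, because N8, C7 and the chlorine Cl11 all crowded the axis, while N5 offered only a lone pair that took up little room. It judged the passage of C7 beside Cl11 to be the demanding one, and it took the contact on the other side as benign, even attractive, since H8 could lean toward N5. Nearly all the strain was therefore placed between C7 and Cl11. The forecaster allowed for relief by opening the angles at C2 and C10, bowing the rings, splaying the trifluoromethyl group and sliding the rings toward the roomy nitrogen side. It reasoned that the bare ortho position kept the barrier below that of a biaryl with every ortho position filled, yet a halogen passing a trifluoromethyl group stayed costly enough to lock the axis firmly. For the start it pictured bulk pushing the rings toward perpendicular, with the pull of H8 on N5 and the small size of N5 holding the geometry somewhat short of a right angle.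

The energies answer the first part of the question. Numbers mean gas-phase electronic energy, measured from the starting minimum. The turn passes over a saddle point 37.6 kcal/mol above the start. The barrier comes from a single initial conformer. The guess for the barrier, 30.0 kcal/mol, lay 7.6 kcal/mol too low. The end lies 1.7 kcal/mol above the start, and the calculation gives 35.9 kcal/mol for the reverse step. The potential was built to copy ωB97M-V/def2-TZVPD.

The geometry answers the second part. At the saddle point C1 faces N5 and C3 faces C9. The twist about C2-C10 passes from about 85° through 16° at the transition state to about 75°. For the twist at the start the guess stood at 72°, about 13° too narrow. The torsion C1-C2-C10-C9 is 170° in the transition structure. Where C1 passes N5, H8···N5 closes to 1.78 Å in the transition structure. At the saddle point, where C3 meets C9, F6···Cl11 is down to 2.71 Å. Bond lengths and angles at the junction come next. At the saddle point C2-C10 measures 1.54 Å; it is 1.50 Å at the start and 1.50 Å at the end. The angle C1-C2-C10 moves from 117° at the start to 117° in the transition state and to 118° at the end. Motion also spreads beyond the junction. A turn about N8-C1 comes with the motion, and a turn about C3-C7 comes with the motion. A second flat form, C1 beside C9, was left out.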